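I start with what is drawn. One partner is `CC(=O)[CH:9]=[N+:6]=[N-:1]`. An acetyl group sits on C9. C9 also carries one hydrogen and is double-bonded to N6. N6 is double-bonded to N1, and N1 closes the chain. N6 carries the plus charge and N1 the minus charge. This chain runs from the carbon C9 through N6 to the nitrogen N1.

The other partner is `CC(C)OC[C:7]#[CH:3]`. C3 is the terminal alkyne carbon and carries a hydrogen. C7 is the internal alkyne carbon. It carries a methylene group, and that group leads on through an oxygen to an isopropyl group. The oxygen stands one carbon away from the triple bond.

C9 and N1 must each find an alkyne carbon. I see two ways to do that. One way pairs C9 with C3 and N1 with C7: `CC(=O)[CH:9]=[N+:6]=[N-:1].CC(C)OC[C:7]#[CH:3]>>CC(=O)[C@H:9]1[N:6]=[N:1][C:7](COC(C)C)=[CH:3]1`. C9-C3 forms, and N1-C7 forms. The substituted alkyne carbon ends up on nitrogen, and that gives this path its name: substituted carbon at nitrogen. The other way pairs C9 with C7 and N1 with C3: `CC(=O)[CH:9]=[N+:6]=[N-:1].CC(C)OC[C:7]#[CH:3]>>CC(=O)[C@@H:9]1[N:6]=[N:1][CH:3]=[C:7]1COC(C)C`. C9-C7 forms, and N1-C3 forms. The substituted alkyne carbon ends up on carbon, and this is the substituted carbon at carbon path.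

Two bonds form on each path. Each product is drawn with a ring of five atoms: C9, N6, N1 and the two alkyne carbons. In each product C9-N6 drops to a single bond. The triple bond between C3 and C7 is drawn double there. The acetyl group stays on C9 in both.

What would one expect from these structures alone? The forecaster reasoned that C9 was the most built-up atom of the dipole. It reasoned that the substituted carbon at carbon path would bring two substituted centres together at one forming bond. The forecaster thought that the two substituents would have to pass close to one another there. The forecaster argued that the weakly developing bond at nitrogen would give no compensating advantage. The forecaster pictured C9 going to the bare terminal carbon C3, and it thought that the accepting orbital of the alkyne should be somewhat larger there. The forecaster pictured C7 going to the slim nitrogen N1. The forecaster expected that the substituted carbon at nitrogen path would have the lower barrier.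

What follows is electronic energy at ωB97M-V/def2-TZVP on geometries from B3LYP-D3(BJ)/def2-SVP in the gas phase, with each barrier counted from the separated molecules, wherever nothing else is named. The blind forecast that the substituted carbon at nitrogen path would have the lower barrier does not hold: the barrier in electronic energy above the separated molecules at ωB97M-V/def2-TZVP//B3LYP-D3(BJ)/def2-SVP in the gas phase on the substituted carbon at nitrogen path, 16.5 kcal/mol, and that on the substituted carbon at carbon path, 17.2 kcal/mol, are about the same.

Now I go to the saddle points. Each has the reacting atoms in a ring of five atoms, and in each the acetyl carbonyl group is s-trans to the reacting C9-N6 double bond. I take the path that pairs C9 with C3 now. The optimised structure has 2.19 Å for C9-C3 and 2.29 Å for N1-C7 at the transition state of the substituted carbon at nitrogen path. I note those two distances and move on. Now the path that pairs C9 with C7. C9 and N1 meet the opposite alkyne carbons. Here the calculation has 2.28 Å for C9-C7 and 2.18 Å for N1-C3 at the transition state of the substituted carbon at carbon path.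

Back to the energies, and I commit to them. The barrier in electronic energy above the separated molecules at ωB97M-V/def2-TZVP//B3LYP-D3(BJ)/def2-SVP in the gas phase of the substituted carbon at carbon path and that of the substituted carbon at nitrogen path lie 0.7 kcal/mol apart, which counts as about the same. The substituted carbon at nitrogen path and the substituted carbon at carbon path lie too close to name a winner.

Next I ask how far the forming bonds have come. Bond orders are Wiberg bond orders in the IAO basis, at B3LYP-D3(BJ)/def2-SVP. Setting the two saddle points side by side, the mean share of their change in bond order that the two forming bonds have made at the transition state of the substituted carbon at nitrogen path, 28%, and that at the transition state of the substituted carbon at carbon path, 29%, are about the same. Then the balance between the two forming bonds on each path. The synchronicity at the transition state of the substituted carbon at nitrogen path, 0.87, is smaller than that at the transition state of the substituted carbon at carbon path, 0.99. For the path with C9 on C7, C9-C7 and N1-C3 are about equally far along at the transition state of the substituted carbon at carbon path. Where do the saddle points stand between reactants and products? The transition state is early in both paths.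

Now the products. The reaction energy in electronic energy between the separate, relaxed molecules of the two sides at ωB97M-V/def2-TZVP//B3LYP-D3(BJ)/def2-SVP in the gas phase on the substituted carbon at nitrogen path, -50.7 kcal/mol, and that on the substituted carbon at carbon path, -51.6 kcal/mol, are about the same.

One last look at the barriers, this time on the level that gave the geometries. The barrier in electronic energy above the separated molecules at B3LYP-D3(BJ)/def2-SVP in the gas phase on the substituted carbon at nitrogen path, 13.0 kcal/mol, and that on the substituted carbon at carbon path, 12.4 kcal/mol, are about the same.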